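`O=C1CC[N+:3](=[CH2:2])[N-:5]1.Fc1ccccc1C[C:8]#[CH:1]`

Two bonds have to be made in this step, C2-C8 and N5-C1, and the reaction as drawn is `O=C1CC[N+:3](=[CH2:2])[N-:5]1.Fc1ccccc1C[C:8]#[CH:1]>>O=C1CC[N:3]2[CH2:2][C:8](Cc3ccccc3F)=[CH:1][N:5]12`. As drawn, from left to right, this step is a 1,3-dipolar cycloaddition of an azomethine imine to an alkyne.

Take the left side atom by atom. The ring partner is a five-membered ring with two adjacent nitrogen atoms. In it, N3 carries the formal positive charge and a double bond to the exocyclic methylene carbon C2, while N5 carries the formal negative charge and is bonded to the carbonyl carbon. Two methylene carbons link that carbonyl carbon back to N3. The other partner is a terminal alkyne: C1 bears the hydrogen, and C8 bears a methylene group leading to a benzene ring with fluorine ortho to that group.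

On the right, C2 is bonded to C8 and N5 to C1. The drawing fixes this pairing, so the fluorinated benzyl group ends up on the carbon next to C2, and C1 keeps its hydrogen next to N5. The product is a bicycle of two five-membered rings that share both nitrogen atoms. The carbonyl carbon and the two methylene carbons that link it to N3 stand outside the new ring. As drawn, C2-N3 drops to a single bond and C8-C1 drops to a double bond, and the two formal charges are gone.

The drawings end there, and the calculation takes over. Two conventions apply to all that comes next. Unless the sentence names something else, read every energy as electronic energy at B3LYP-D3(BJ)/def2-SVP in the gas phase and every barrier as measured from the complex of the two partners. Bond orders are Wiberg bond orders in the IAO basis.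

Where does the transition state lie? The transition state lies at 36% of the stretch of the path in which the bonds change. Look there at C2 with C8 and at N5 with C1: the point at 36% of the stretch of the path in which the bonds change has an electronic energy at B3LYP-D3(BJ)/def2-SVP in the gas phase of 15.0 kcal/mol above the complex of the two partners, with 2.19 Å for C2-C8 (bond order 0.34), 2.23 Å for N5-C1 (0.28).

How high is the barrier? The calculation gives a barrier of 15.0 kcal/mol at B3LYP-D3(BJ)/def2-SVP in the gas phase, in electronic energy, above the complex of the two partners, alongside a barrier of 18.1 kcal/mol at ωB97M-V/def2-TZVP//B3LYP-D3(BJ)/def2-SVP in the gas phase, in electronic energy, above the complex of the two partners.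

Does this transition state stand early or late on the way? Early or late is judged here by the bond orders: on average the two forming bonds have come 30% of their way at the transition state (early under 40%, late over 60%), which makes it early; the place on the way, in per cent of the stretch, is a second measure.

The path runs in one stage.

How do C2-C8 and N5-C1 stand at a point beyond the transition state? The point at 75% of the stretch of the path in which the bonds change has an electronic energy at B3LYP-D3(BJ)/def2-SVP in the gas phase of 12.4 kcal/mol below the complex of the two partners, with 1.67 Å for C2-C8 (bond order 0.88), 1.83 Å for N5-C1 (0.76).

From the point at 75% of that stretch the energy has 39.2 kcal/mol yet to fall to the minimum at the product end of the path. The step as a whole has a reaction energy of -51.6 kcal/mol at B3LYP-D3(BJ)/def2-SVP in the gas phase, in electronic energy, between the minima at the two ends of the path.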